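Where between reactant and product does the saddle point of this step lie? Keep that question in mind while you read the drawing with me: `CC(C)(c1cccc(Cl)c1)[S@@H+:8][SiH2-:2]>>CC(C)(c1cccc(Cl)c1)[S:8][SiH3:2]`. The step drawn here, read from left to right, is a shift of a hydrogen from sulfur to silicon in the Lewis adduct of a silylene with a single thiol molecule, the second half of the insertion into the S-H bond, computed in the gas phase.

Start on the left. S8 carries a formal positive charge and three bonds: to H8, to Si2, and to a carbon that bears two methyl groups and a chlorophenyl ring. Si2 carries a formal negative charge and holds two hydrogens of its own. On the right, both formal charges are gone. What has to change? Si2-H8 forms and S8-H8 breaks. The methyl groups and the ring stand on the carbon next to S8, and the drawing touches none of their bonds. Si2-S8 is drawn single on both sides.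

That leaves you with three things to ask. How long are the two reacting bonds at the saddle point? Which of them has come further? And what happens to the charges on S8, Si2 and H8?

For the numbers on these bonds and atoms, by bond order is meant the Wiberg bond order in the IAO basis, by charge the IAO charge, at B3LYP-D3(BJ)/def2-SVP. Take the lengths. The optimised saddle point has lengths of 1.64 Å for Si2-H8 and 1.63 Å for S8-H8 at the transition state. For comparison, the two ends of the path hold S8-H8 at 1.36 Å at the reactant end of the path and Si2-H8 at 1.49 Å at the product end of the path.

How far has each bond come? Si2-H8 has made 59% of its change in bond order at the transition state, and S8-H8 has made 59% of its change in bond order. Si2-H8 and S8-H8 are about equally far along at the transition state. The saddle point carries Si2-H8 with a bond order of 0.55 at the transition state, S8-H8 with a bond order of 0.42 and Si2-S8 with a bond order of 0.77.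

Now the charges. Formally, S8 is the positive atom and Si2 the negative one, so what does the calculation say? You begin with Si2 with a charge of -0.07 e at the reactant end of the path and S8 with a charge of 0.18 e. The saddle point then has Si2 with a charge of 0.18 e at the transition state and S8 with a charge of -0.07 e. And the hydrogen on the move? Here you find H8 with a charge of 0.09 e at the reactant end of the path and H8 with a charge of 0.05 e at the transition state.

So back to our opening question: the transition state is central, and the path runs in one stage.

On to the energies: unless the sentence names something else, read every energy as free energy (harmonic, 1 M) at PBE0-D3(BJ)/def2-TZVP on geometries from B3LYP-D3(BJ)/def2-SVP in the gas phase and every barrier as measured from the reactant at its lowest located minimum. How high is the climb? The calculation puts it at a 16.6 kcal/mol barrier at PBE0-D3(BJ)/def2-TZVP//B3LYP-D3(BJ)/def2-SVP in the gas phase, in free energy (harmonic, 1 M), above the reactant at its lowest located minimum. And where does the step end? It closes with a reaction energy of -41.9 kcal/mol at PBE0-D3(BJ)/def2-TZVP//B3LYP-D3(BJ)/def2-SVP in the gas phase, in free energy (harmonic, 1 M), between the reactant and the product, each at its lowest located minimum.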